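`CCOC/[C:9]([CH2:6]OCC)=[O+:1]/[O-:4]>>CCOC/[C:9](=[CH:6]/OCC)[O:1][OH:4]`

`CCC/[C:9]([CH2:6]CC)=[O+:1]/[O-:4]>>CCC/[C:9](=[CH:6]/CC)[O:1][OH:4]`

Each of the two reactions drawn here, read from left to right, is a 1,4-shift of a hydrogen from the syn alkyl group of a carbonyl oxide to its end oxygen.

The change between the two structures is the group on C6 and on the other carbon bonded to C9: an ethoxy group, attached through its oxygen, in the ethoxy member, and an ethyl group, attached through its methylene carbon, in the ethyl member. C6 is an atom that loses a bond in the reaction, and the changed group sits directly on it. Each reactant is a carbonyl oxide: C9 is double-bonded to O1, which carries the positive formal charge, and O1 is singly bonded to the terminal O4, which carries the negative formal charge. C9 bears two carbon arms. One is the methylene carbon C6, which holds H6 and the changed group; the other is a methylene carbon outside the reacting atoms, and it carries the same group as C6 in each member. In both members the H6-C6 bond breaks and the H6-O4 bond forms. The C6-C9 bond rises to a double bond, and the C9-O1 bond drops to a single bond. Each product is a neutral alkene with a hydroperoxy group on C9, in which O1 links C9 to O4 and O4 holds the former H6.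

No structure is optimised anew for either level: the geometries are those of B3LYP-D3(BJ)/def2-SVP; the kind of energy and the medium stay the same throughout: electronic energy, in the gas phase; the zero of both barriers is the reactant at its lowest located minimum; at 1.0 kcal/mol or less a gap counts as too close to call. At B3LYP-D3(BJ)/def2-SVP one finds a barrier of 24.1 kcal/mol for the ethoxy member and of 18.4 kcal/mol for the ethyl member: the two lie 5.7 kcal/mol apart, and the ethyl member has the lower barrier. The barriers at ωB97M-V/def2-TZVP are 26.0 kcal/mol for the ethoxy member and 18.6 kcal/mol for the ethyl member; the ethyl member's is the lower by 7.4 kcal/mol. The change from B3LYP-D3(BJ)/def2-SVP to ωB97M-V/def2-TZVP moves the ethoxy member's barrier by +1.9 kcal/mol and the ethyl member's by +0.2 kcal/mol: the gap (the ethyl member's barrier less the ethoxy member's) goes from -5.7 kcal/mol to -7.4 kcal/mol and so moves by 1.7 kcal/mol. Across 82 counted pairs of 38 reactions in this class, by size, the median move is 0.4 kcal/mol for a barrier and 0.7 kcal/mol for a gap, and eight gaps of ten move by 1.2 kcal/mol or less; 54 of the pairs have a gap that is called at B3LYP-D3(BJ)/def2-SVP: at ωB97M-V/def2-TZVP the order is kept in 50 of these, turned round in none and too close to call in 4; this pair is among those counted. Should a further pair of this class come up, the gap at B3LYP-D3(BJ)/def2-SVP carries over to ωB97M-V/def2-TZVP as it is, within 1.2 kcal/mol in eight cases of ten; the barriers themselves move no further in this class: 0.4 kcal/mol in the median against 0.7 kcal/mol; the 1.2 kcal/mol comes from the spread of the gaps' moves and says nothing of the error of either level. With 1.7 kcal/mol, the move of this pair's gap lies beyond the allowance of 1.2 kcal/mol; the pair's order holds: the ethyl member has the lower barrier at B3LYP-D3(BJ)/def2-SVP and at ωB97M-V/def2-TZVP.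

How often such an estimate holds was counted on some computed cases of the class; for further cases it may hold less often.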